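Consider the groups at the reacting atoms in `Br[C:6]([CH:3]=[CH2:8])=[CH2:7].Brc1ccc(C[CH:2]=[O:5])cc1>>Brc1ccc(C[C@H:2]2[CH2:8][CH:3]=[C:6](Br)[CH2:7][O:5]2)cc1`. Bromine sits on C6, beside the methylene end C7, while the methylene end C8 hangs on C3. The aldehyde carbon C2 bears O5 and a methylene group that links it to a para-bromophenyl ring. The step drawn here, read from left to right, is a hetero-Diels-Alder reaction of a diene with a heterodienophile. C8-C2 forms and C7-O5 forms, closing a six-membered ring in the product. C2-O5 drops to a single bond, C8-C3 and C6-C7 drop to single bonds, and C3-C6 rises to a double bond. The transition state is endo, with a ring of six reacting atoms.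

The forecaster judged the aldehyde a weak two-atom partner. A carbonyl with no catalyst at its oxygen would have to distort considerably, and the barrier should stand above that of an all-carbon cycloaddition. It reasoned that the bromine on C6 would do little to lower the barrier. It assumed a further cost for folding the diene. The forecaster reasoned that trading two pi bonds for two new single bonds would release energy. It thought the carbon-oxygen double bond a strong pi bond to give up. It judged that the new carbon-oxygen single bond would compensate only in part. The forecaster concluded that the energy released should be smaller than for an all-carbon analogue. It reasoned that the alkyl group on C2 would reduce it slightly further.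

The level is ωB97M-V/def2-TZVP//B3LYP-D3(BJ)/def2-SVP in the gas phase, the energies are given in electronic energy and a barrier is counted from the separated molecules, unless something else is named. For the saddle point the calculation finds a 24.6 kcal/mol barrier at ωB97M-V/def2-TZVP//B3LYP-D3(BJ)/def2-SVP in the gas phase, in electronic energy, above the separated molecules. The blind forecast of 27.0 kcal/mol for the barrier in electronic energy above the separated molecules at ωB97M-V/def2-TZVP//B3LYP-D3(BJ)/def2-SVP in the gas phase was 2.4 kcal/mol too high.

That figure is only the start of a ladder of energies for one and the same structure. The first rung brings a 26.7 kcal/mol barrier at ωB97M-V/def2-TZVP//B3LYP-D3(BJ)/def2-SVP in the gas phase, in electronic energy with zero-point energy, above the separated molecules. The next rung brings a 25.7 kcal/mol barrier at ωB97M-V/def2-TZVP//B3LYP-D3(BJ)/def2-SVP in the gas phase, in enthalpy, above the separated molecules. The free energy of activation is the free-energy difference between the transition state and the separated reactants in their standard state, the quantity that enters a rate constant. Here the calculation places a 41.3 kcal/mol barrier at ωB97M-V/def2-TZVP//B3LYP-D3(BJ)/def2-SVP in the gas phase, in free energy (harmonic, 1 atm), above the separated molecules. The low-mode treatment leads to a 41.9 kcal/mol barrier at ωB97M-V/def2-TZVP//B3LYP-D3(BJ)/def2-SVP in the gas phase, in free energy (low modes after Grimme, 1 atm), above the separated molecules. The other standard state comes to a 39.4 kcal/mol barrier at ωB97M-V/def2-TZVP//B3LYP-D3(BJ)/def2-SVP in the gas phase, in free energy (harmonic, 1 M), above the separated molecules. Both choices applied at once lead to a 40.0 kcal/mol barrier at ωB97M-V/def2-TZVP//B3LYP-D3(BJ)/def2-SVP in the gas phase, in free energy (low modes after Grimme, 1 M), above the separated molecules.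

The structures can also stay fixed while the method varies. Keeping the structures of the saddle point and of the minima on both sides as B3LYP-D3(BJ)/def2-SVP gave them, the barrier in electronic energy above the separated molecules in the gas phase is 17.2 kcal/mol at B3LYP-D3(BJ)/def2-SVP, 29.3 kcal/mol at B3LYP/6-31G(d), 20.7 kcal/mol at M06-2X/6-31G(d), 25.1 kcal/mol at M06-2X/def2-TZVP and 24.6 kcal/mol at ωB97M-V/def2-TZVP. Each of these can be set against the level that supplied the geometry. Going from B3LYP-D3(BJ)/def2-SVP to B3LYP/6-31G(d)//B3LYP-D3(BJ)/def2-SVP, in electronic energy in the gas phase, raises the barrier, counted from the separated molecules, by 12.1 kcal/mol. In the same comparison, going from B3LYP-D3(BJ)/def2-SVP to M06-2X/6-31G(d)//B3LYP-D3(BJ)/def2-SVP, in electronic energy in the gas phase, raises the barrier, counted from the separated molecules, by 3.5 kcal/mol. Likewise, going from B3LYP-D3(BJ)/def2-SVP to M06-2X/def2-TZVP//B3LYP-D3(BJ)/def2-SVP, in electronic energy in the gas phase, raises the barrier, counted from the separated molecules, by 7.9 kcal/mol.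

The continuum models come last. For acetonitrile, the barrier, counted from the separated molecules, rises by 1.4 kcal/mol on the way from the gas phase into a conductor-like polarizable continuum model of acetonitrile, at B3LYP-D3(BJ)/def2-SVP, in electronic energy. With the second model, the barrier, counted from the separated molecules, rises by 1.4 kcal/mol on the way from the gas phase into the SMD (solvation model based on density) continuum model of acetonitrile, at B3LYP-D3(BJ)/def2-SVP, in electronic energy. For toluene, the barrier, counted from the separated molecules, moves by 0.8 kcal/mol on the way from the gas phase into a conductor-like polarizable continuum model of toluene, at B3LYP-D3(BJ)/def2-SVP, in electronic energy: the two values count as about the same. With the second model here, the barrier, counted from the separated molecules, rises by 1.4 kcal/mol on the way from the gas phase into the SMD (solvation model based on density) continuum model of toluene, at B3LYP-D3(BJ)/def2-SVP, in electronic energy.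

The step closes with a -20.0 kcal/mol reaction energy at ωB97M-V/def2-TZVP//B3LYP-D3(BJ)/def2-SVP in the gas phase, in electronic energy, between the minima at the two ends of the path. The geometry's own method gives a -19.3 kcal/mol reaction energy at B3LYP-D3(BJ)/def2-SVP in the gas phase, in electronic energy, between the minima at the two ends of the path. The step also shows a -29.8 kcal/mol reaction energy at ωB97M-V/def2-TZVP//B3LYP-D3(BJ)/def2-SVP in the gas phase, in electronic energy, between the separate, relaxed molecules of the two sides. The blind forecast of -19.0 kcal/mol for the reaction energy in electronic energy between the separate, relaxed molecules of the two sides at ωB97M-V/def2-TZVP//B3LYP-D3(BJ)/def2-SVP in the gas phase was 10.8 kcal/mol too high.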